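What could the forecaster see? It had the reactant `[NH2:6][NH:7]C[CH:2]=[O:3]`, the product `[H]/N=N/CCO`, the list of bonds that change, the level and the medium. It had no geometry of the saddle point and no energy.

What do the drawn structures say? In the reactant H7 sits on N7 and H6 sits on N6, and C2 carries a double bond to O3. In the product the former H7 sits on C2 and the former H6 sits on O3. So C2-H7 forms and O3-H6 forms, while N7-H7 breaks and N6-H6 breaks. N7-N6 rises to a double bond, and C2-O3 drops to a single bond. The labelled reaction is `C([CH:2]=[O:3])[NH:7][NH2:6]>>[H]/[N:6]=[N:7]/C[CH2:2][OH:3]`.

How high did the forecaster put the barrier? The forecaster reasoned that H7 would have to reach C2 over a tight arrangement with an acute angle at the hydrogen and poor overlap. It reasoned that the two nitrogens would also have to flatten while, as it mistakenly thought, their lone pairs build the new pi bond; in fact each nitrogen still has a lone pair in the product. The forecaster judged that the methylene spacer would give some flexibility without curing this problem, so it expected a demanding climb.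

What did it expect of the two hydrogens? The forecaster thought that H6 would reach O3 through a comfortable ring and toward an oxygen growing basic, so the new contact to oxygen should be quite tight at the saddle point. The forecaster pictured the hand-over of H7 as the more awkward one, so the bond from N7 to H7 should be only partly stretched.

Where did it place the transition state? The forecaster assumed a product below the reactant, and it thought that this would be offset by the awkward geometry. It concluded that the transition state should be central.

What does the saddle point look like? In the calculation the reacting atoms form a ring of six atoms, with C2-H7 at 1.31 Å and O3-H6 at 1.77 Å and N7-H7 at 1.59 Å and N6-H6 at 1.05 Å at the transition state.

How far has each bond come? Here the bond orders are of Wiberg's kind, in the IAO basis and the charges are IAO charges, at B3LYP-D3(BJ)/def2-SVP on the data set's geometries. For the hydrogen bound for carbon, N7-H7 has made 66% of its change in bond order at the transition state, and C2-H7 has made 59% of its change in bond order. For the hydrogen bound for oxygen, N6-H6 has made 15% of its change in bond order, and O3-H6 has made 13% of its change in bond order. Over the set, on average the four forming and breaking bonds stand at 38% of their change in bond order, and the calculation gives a synchronicity of 0.58 at the transition state.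

What of the two bonds that change only in order? The calculation gives an N7-N6 bond order of 1.39 at the transition state and a C2-O3 bond order of 1.39.

Where does the charge sit? The calculation gives a charge of 0.09 e on H7 and a charge of 0.26 e on H6, beside a charge of -0.53 e on O3.

How are the energies counted? For all that comes next, barriers are counted from the reactant as the data set optimised it on its own; unless something else is named they are given in electronic energy, in the gas phase, at B3LYP-D3/TZVP. The energies are the RGD1 data set's own, at B3LYP-D3/TZVP; the set assigned the saddle point to this reaction with a trained classifier and reports no path followed from it at a DFT level; bond orders and charges are ours, at B3LYP-D3(BJ)/def2-SVP on the data set's geometries.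

What does the climb cost? The calculation gives a barrier of 55.9 kcal/mol in electronic energy at B3LYP-D3/TZVP in the gas phase (above the reactant as the data set optimised it on its own).

Where does the product stand? The calculation gives a reaction energy of 9.2 kcal/mol in electronic energy at B3LYP-D3/TZVP in the gas phase (between the molecules of the two sides, each as the data set optimised it on its own). For the back reaction it gives a reverse barrier of 46.7 kcal/mol in electronic energy at B3LYP-D3/TZVP in the gas phase (above the product as the data set optimised it on its own). The forecaster's assumption of a product below the reactant does not hold at this level.

Now the verdicts, one at a time. On the barrier: the blind forecast of 48.0 kcal/mol for the barrier in electronic energy at B3LYP-D3/TZVP in the gas phase (above the reactant as the data set optimised it on its own) came out 7.9 kcal/mol too low.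

On the contact of H6 with oxygen: the blind forecast of 1.20 Å for O3-H6 at the transition state came out 0.57 Å too short.

On the bond that H7 gives up: the forecast of 1.40 Å for N7-H7 came out 0.19 Å too short.

On the position of the saddle point: the blind forecast that the transition state would be central does not hold: the transition state is early.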